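`CC(C)(C)[C:8]#[N+:5][CH2-:3].FC(F)(F)[C:9]#[N:6]`

A tert-butyl group sits on C8 and a trifluoromethyl group on C9, the two carbons that become bonded in the reaction as drawn: `CC(C)(C)[C:8]#[N+:5][CH2-:3].FC(F)(F)[C:9]#[N:6]>>CC(C)(C)[C:8]1=[N:5][CH2:3][N:6]=[C:9]1C(F)(F)F`.

The step drawn here, read from left to right, is a 1,3-dipolar cycloaddition of a nitrile ylide to a nitrile.

What is each molecule on the left? The ylide `[CH2-:3][N+:5]#[C:8]C(C)(C)C` is a chain of three reacting atoms. C3 is its methylene end, with two hydrogens and a formal negative charge; N5 is the central atom, with a formal positive charge; C8 is the other end and bears the tert-butyl group. The nitrile `[N:6]#[C:9]C(F)(F)F` has two reacting atoms: C9, which bears the trifluoromethyl group, and the terminal nitrogen N6.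

What stands on the right? The product `CC(C)(C)C1=NCN=C1C(F)(F)F` is a single neutral molecule, a five-membered ring of three carbon atoms and two nitrogen atoms.

Which bonds are new, and which are gone? C8-C9 is a new bond, and C3-N6 is a new bond. No bond breaks in the drawing. The formal charges on C3 and N5 are gone.

What becomes of the triple bonds? C9-N6, triple in the nitrile, is a double bond in the product. The triple bond of the ylide is also a double bond on the product side. C3 now stands between N5 and N6 as the ring's methylene carbon.

Electronic energies in the gas phase are used throughout; only the level of the energy changes: the geometries are those of B3LYP-D3(BJ)/def2-SVP; by reaction energy is meant the difference between the separate, relaxed molecules of the two sides.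

This step's reaction energy is -70.4 kcal/mol at M06-2X/def2-TZVP and -73.9 kcal/mol at ωB97M-V/def2-TZVP, a shift of -3.5 kcal/mol.

Within the class, over 39 counted steps, the same change of level shifts the reaction energy by -3.8 kcal/mol in the median, by -4.1 kcal/mol to -3.3 kcal/mol in eight of ten; this step is among those counted and lies inside that span.

Given a further step of the class, the reaction energy at ωB97M-V/def2-TZVP is estimated as the one at M06-2X/def2-TZVP less 3.8 kcal/mol; the margin is 0.5 kcal/mol (how far the span above reaches from its median); what the margin covers is the shift's spread among the counted steps, not the error of either level.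

Worked on this step, -70.4 kcal/mol less 3.8 kcal/mol makes -74.2 kcal/mol, where ωB97M-V/def2-TZVP gives -73.9 kcal/mol, 0.3 kcal/mol away, inside the margin.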